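Question: for the addition of a four-carbon diene to an acrylate ester, how high is the barrier, how long are the two new bonds at the transition state, and where on the path does that transition state lie?

The forecaster could see the drawn structures, the list of bonds that change, the level of theory and the medium. It could see no energy, no length and no bond order of the calculation. The reaction as drawn is `[CH2:1]=[CH:6][CH:2]=[CH2:3].COC(=O)[CH:8]=[CH2:4]>>COC(=O)[C@@H:8]1[CH2:3][CH:2]=[CH:6][CH2:1][CH2:4]1`, and partner A is `[CH2:1]=[CH:6][CH:2]=[CH2:3]`, which bears C1, C2, C3 and C6, and partner B is `[CH2:4]=[CH:8]C(=O)OC`, which bears C4 and C8. The drawing settles the bookkeeping. C1-C4 forms and C3-C8 forms, and these two new bonds close a six-membered carbon ring that carries the ester group on C8. In the diene part, C1-C6 drops to a single bond and C2-C3 drops to a single bond, while C6-C2 rises to a double bond. In the acrylate part, C4-C8 drops to a single bond. The transition state is endo, with the ester carbonyl group s-cis to the reacting C4-C8 double bond, and its reacting atoms form a ring of six atoms.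

From these structures the forecaster reasoned as follows. The forecaster judged the diene to be an ordinary hydrocarbon donor and the acrylate to be a fair acceptor. The forecaster thought the accepting character would be greatest at the terminal carbon of the acrylate. The bond to that carbon was therefore expected to be tighter at the transition state than the bond to the carbon that carries the ester group. For the barrier, the forecaster assumed a moderate electronic obstacle. It reasoned that joining two molecules into one would add an entropy cost, so that the free energy barrier should lie above the electronic one. The forecaster pictured a strongly exothermic reaction with forming bonds that would still be long. It concluded that the transition state should therefore lie early on the path.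

Now the calculation, beginning with the geometry. As to the course of the reaction, the path runs in one stage. At the terminal carbon of partner B, the optimised saddle point has C1-C4 at 2.12 Å at the transition state. On this distance, the forecast of 2.19 Å for C1-C4 was 0.07 Å too long, which counts as a hit. The same contact ends as C1-C4 at 1.53 Å at the product end of the path. At the carbon that bears the ester group, the saddle point shows C3-C8 at 2.43 Å at the transition state. The forecast of 2.50 Å for C3-C8 was 0.07 Å too long, which counts as a hit. This bond ends as C3-C8 at 1.54 Å at the product end of the path.

The next question is how far the bonding has changed at that geometry. A word on terms: by bond order is meant the Wiberg bond order in the IAO basis, by charge the IAO charge, at B3LYP-D3(BJ)/def2-SVP. For the two new bonds, the bond order of C1-C4 at the transition state, 0.43, is larger than that of C3-C8, 0.26. Counted as progress, C1-C4 stands at 42% of its change in bond order at the transition state, and C3-C8 stands at 26% of its change in bond order. Within partner A the calculation finds a C1-C6 bond order of 1.48, a C2-C3 bond order of 1.57 and a C6-C2 bond order of 1.36. Partner B keeps a C4-C8 bond order of 1.48. Over the pair of new bonds, on average the two forming bonds stand at 34% of their change in bond order. Regarding the place of the saddle point on the path, the blind forecast that the transition state would be early holds: this is an early transition state.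

The energies remain. The convention comes first: energies are given in free energy (harmonic, 1 M) at ωB97M-V/def2-TZVP//B3LYP-D3(BJ)/def2-SVP in the gas phase, unless something else is named, and a barrier is counted from the separated molecules. The product side is reached with a reaction energy in free energy (harmonic, 1 M) between the separate, relaxed molecules of the two sides at ωB97M-V/def2-TZVP//B3LYP-D3(BJ)/def2-SVP in the gas phase that comes to -29.6 kcal/mol. The continuum models were tried as well: going from the gas phase to a conductor-like polarizable continuum model of toluene at B3LYP-D3(BJ)/def2-SVP, in electronic energy, moves the barrier, counted from the separated molecules, by 0.1 kcal/mol, which counts as about the same. For the other medium, going from the gas phase to a conductor-like polarizable continuum model of acetonitrile at B3LYP-D3(BJ)/def2-SVP, in electronic energy, moves the barrier, counted from the separated molecules, by 0.1 kcal/mol, which counts as about the same. The height of the saddle point comes out as a 29.9 kcal/mol barrier in free energy (harmonic, 1 M) above the separated molecules at ωB97M-V/def2-TZVP//B3LYP-D3(BJ)/def2-SVP in the gas phase. For the barrier, the blind forecast of 29.0 kcal/mol for the barrier in free energy (harmonic, 1 M) above the separated molecules at ωB97M-V/def2-TZVP//B3LYP-D3(BJ)/def2-SVP in the gas phase was 0.9 kcal/mol too low, which counts as a hit.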